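`Fc1ccccc1[C:5]#[N+:1][S-:3].CO[C:2]#[C:4]C>>CO[c:2]1[c:5](-c2ccccc2F)[n:1][s:3][c:4]1C`

`c1ccc([C:5]#[N+:1][S-:3])cc1.CO[C:2]#[C:4]C>>CO[c:2]1[c:5](-c2ccccc2)[n:1][s:3][c:4]1C`

The two reactions shown share their class: either one, taken from left to right as drawn, is a 1,3-dipolar cycloaddition of a nitrile sulfide to an alkyne.

The single change between the two structures is the group on C5: the 2-fluorophenyl member carries a 2-fluorophenyl group there, the phenyl member a phenyl group. In the 2-fluorophenyl member a fluorine stands on the ring carbon next to the one joined to C5; at that position the phenyl member has a hydrogen. On the left-hand side of each reaction stand two separate molecules. One is the nitrile sulfide, a chain of C5, N1 and S3 with a triple bond C5-N1, a positive formal charge on N1 and a negative formal charge on S3. The other, identical for both members, is the alkyne with its triple bond C2-C4, a methoxy group on C2 and a methyl group on C4. On the right-hand side stands one molecule, built around a five-membered ring of three carbons, one nitrogen and one sulfur. Two bonds are new in both members, C5-C2 and S3-C4, and they close that ring. The triple bonds C5-N1 and C2-C4 are gone, each pair of atoms staying bonded as a ring bond, and the formal charges on N1 and S3 are gone too. The changed group sits directly on C5 on both sides, an atom whose bonds change: on the left-hand side it is attached to the end of the chain, on the right-hand side to the ring carbon that holds the new bond C5-C2. The fluorine of the 2-fluorophenyl member lies further off, in the attached ring.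

Lower means further towards the negative; at 1.0 kcal/mol or less apart, two reaction energies are too close to call; the four reaction energies are electronic energies, computed at B3LYP-D3(BJ)/def2-SVP; the structures of reactants and products were optimised once, in the gas phase, and both media use them; both reaction energies are defined alike: the difference between the separate, relaxed molecules of the two sides, with the left-hand side subtracted.

In the gas phase, -81.9 kcal/mol is computed as the reaction energy of the 2-fluorophenyl member, -83.2 kcal/mol as that of the phenyl member: the phenyl member is lower in reaction energy by 1.3 kcal/mol.

The reaction energies in a conductor-like polarizable continuum model of toluene are -80.4 kcal/mol (the 2-fluorophenyl member) and -81.3 kcal/mol (the phenyl member); with a difference of 0.9 kcal/mol no lower member is named.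

The phenyl member's reaction energy less the 2-fluorophenyl member's equals the energy of an exchange on paper, in which the phenyl member's reaction runs forwards and the 2-fluorophenyl member's backwards.

The 2-fluorophenyl member's reaction energy shifts by +1.5 kcal/mol between the gas phase and the conductor-like model of toluene; the phenyl member's shifts by +1.9 kcal/mol; that takes the difference from -1.3 kcal/mol to -0.9 kcal/mol: a change of 0.4 kcal/mol.

From 325 reactions of this class 434 pairs were formed and counted: the median shift of a reaction energy is 1.8 kcal/mol in size, the median change of a difference 0.2 kcal/mol; eight in ten differences change by 0.5 kcal/mol or less; 229 pairs can be ranked in the gas phase, and in the conductor-like model of toluene the ranking is unchanged in 209, reversed in none and lost, as too close, in 20; the pairs counted for the class include this pair.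

If a pair is a new one of this class, take the difference as it stands in the gas phase and use that value in the conductor-like model of toluene: eight pairs out of ten stay within 0.5 kcal/mol; of the 229 ranked pairs the ranking survives in 209; a difference changes by 0.2 kcal/mol in the median, a reaction energy on its own shifts by 1.8 kcal/mol: at least twice as much; the accuracy of the continuum model is not what these counts test.

The rule, applied to this pair, misses by 0.4 kcal/mol, within the 0.5 kcal/mol allowed; in the gas phase the lower reaction energy belongs to the phenyl member; in the conductor-like model of toluene the call is too close.

How often such an estimate holds was counted on some computed cases of the class; for further cases it may hold less often.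

With the geometries unchanged, a better level, ωB97M-V/def2-TZVP, gives gas-phase reaction energies of -90.2 kcal/mol for the 2-fluorophenyl member and -90.5 kcal/mol for the phenyl member. By those values the two reaction energies are too close to rank.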